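In the reaction `C/[CH:9]=[CH:4]\[CH2:1][B:7](C)C>>C[C@H:9]([CH:4]=[CH2:1])[B:7](C)C`, the reactant carries a dimethylboryl group on the methylene carbon C1; C1 is joined to the alkene carbon C4, and the other alkene carbon, C9, bears a methyl group. The step drawn here, read from left to right, is a 1,3-borotropic shift of an allylboron compound. The reactant is an open chain of four carbons with boron at one end, and its double bond is drawn with the methyl group and C1 on the same side. In the product, the chain ends in a vinyl group made of C4 and C1. B7 passes from C1 to C9: B7-C9 is the new bond, and B7-C1 breaks. C1-C4 rises to a double bond, and C4-C9 drops to a single bond. C9 in the product bears four different groups: the dimethylboryl group, the methyl group, the vinyl group and a hydrogen. It is a stereocentre, drawn with one configuration, and the reactant has none. Only the level of the energy changes: the geometries are those of B3LYP-D3(BJ)/def2-SVP; by reaction energy is meant the difference between the reactant and the product, each at its lowest located minimum; the energies are electronic, in the gas phase. The reaction energy of this step is 3.6 kcal/mol at B3LYP/def2-SVP, 3.1 kcal/mol at B3LYP-D3(BJ)/def2-SVP; that is a shift of -0.5 kcal/mol. Within the class, over 211 counted steps, the median shift is -1.9 kcal/mol, with eight of ten between -2.9 kcal/mol and -0.8 kcal/mol; this step, one of those counted, lies over that span. As to a further step of the class, the estimate of the reaction energy at B3LYP-D3(BJ)/def2-SVP is the value at B3LYP/def2-SVP less 1.9 kcal/mol; the margin is 1.1 kcal/mol, that span's farthest reach from its median; the margin is on the shift between the two levels alone, not on how accurate either level is. Worked on this step, 3.6 kcal/mol less 1.9 kcal/mol makes 1.7 kcal/mol; at B3LYP-D3(BJ)/def2-SVP the calculation gives 3.1 kcal/mol; 1.4 kcal/mol apart, outside the margin.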